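The question: for `O=[C:8]=[CH:6]F.FC[CH:5]=[O:2]>>O=[C:8]1[C@H:6](F)[C@H:5](CF)[O:2]1`, how high is the barrier, how long are C6-C5 and C8-O2 at the transition state, and where on the path does that transition state stand?

The forecaster reasoned at once that C8 would be the most electrophilic site of the system and that the lone pair of O2 would go there. The forecaster pictured the two molecules meeting roughly perpendicular. It expected C6 to swing toward C5 in the same event. It reasoned that the fluorine on C6 would sharpen C8 for the attack of O2. The same fluorine should make C6 a duller nucleophile toward C5. The fluoromethyl group on C5 should make C5 a better target for C6 and O2 a duller donor. The forecaster judged that these pulls would roughly balance. It reasoned that nothing would then offset the cost of bending both molecules into a four-membered ring, since no acid would be there to activate the carbonyl. That cost should set the barrier. For the geometry the forecaster expected the C8-O2 contact to be the more developed one. The C6-C5 contact should stay long and weakly developed. The forecaster concluded that one developed contact beside a weak one would make the transition state central.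

As drawn, C6-C5 and C8-O2 form. C6-C8 and C5-O2 each drop to a single bond. The product holds a four-membered ring. C6 bears the fluorine and C5 bears the fluoromethyl group. O2 is the ring oxygen of the product and C8 is its carbonyl carbon. In the calculation, partner A is `O=[C:8]=[CH:6]F`, which bears C6 and C8, and partner B is `[O:2]=[CH:5]CF`, which bears O2 and C5. The path runs in one stage. The optimised structure has C6-C5 at 2.31 Å at the transition state; the forecast of 2.30 Å for C6-C5 is 0.01 Å shorter than the calculated value and counts as a hit. At the oxygen end stands C8-O2 at 1.92 Å; the forecast of 1.80 Å for C8-O2 is 0.12 Å shorter than the calculated value and counts as a hit. Next come C6-C5 at 1.54 Å at the product end of the path and C8-O2 at 1.37 Å.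

For the energies, energies are given in electronic energy at ωB97M-V/def2-TZVP//B3LYP-D3(BJ)/def2-SVP in the gas phase, unless something else is named, and a barrier is counted from the separated molecules. The separate partners come next. Partner A carries the HOMO of partner A at -6.6 eV at B3LYP-D3(BJ)/def2-SVP and the LUMO of partner A at -2.3 eV at B3LYP-D3(BJ)/def2-SVP. Partner B carries the HOMO of partner B at -7.5 eV at B3LYP-D3(BJ)/def2-SVP and the LUMO of partner B at -1.3 eV at B3LYP-D3(BJ)/def2-SVP. Across the two partners, the gap from the HOMO of partner A to the LUMO of partner B at B3LYP-D3(BJ)/def2-SVP, 5.3 eV, and the gap from the HOMO of partner B to the LUMO of partner A at B3LYP-D3(BJ)/def2-SVP, 5.2 eV, are about the same. Reshaping the partners is the next cost, and the electronic distortion energy of partner A at B3LYP-D3(BJ)/def2-SVP in the gas phase, 14.3 kcal/mol, is larger than that of partner B, 4.7 kcal/mol. The 14.3 kcal/mol of electronic energy to distort partner A, the 4.7 kcal/mol of electronic energy to distort partner B and the electronic interaction energy of -10.3 kcal/mol between them add up to the barrier of 8.7 kcal/mol in electronic energy above the separated molecules at B3LYP-D3(BJ)/def2-SVP in the gas phase. The calculation gives a barrier of 12.6 kcal/mol in electronic energy above the separated molecules at ωB97M-V/def2-TZVP//B3LYP-D3(BJ)/def2-SVP in the gas phase as the height asked for. The blind forecast of 27.0 kcal/mol for the barrier in electronic energy above the separated molecules at ωB97M-V/def2-TZVP//B3LYP-D3(BJ)/def2-SVP in the gas phase lies 14.4 kcal/mol over the calculated value.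

For the look of the transition state, the charges are IAO charges and the bond orders are of Wiberg's kind, in the IAO basis, at B3LYP-D3(BJ)/def2-SVP. The new bonds show a C6-C5 bond order of 0.25 at the transition state and a C8-O2 bond order of 0.32. The two other bonds that change show a C6-C8 bond order of 1.38 and a C5-O2 bond order of 1.48. Between the partners, partner A has given up 0.04 e of charge at the transition state, and partner B has taken up 0.04 e of charge at the transition state. Along the path, C6-C5 has made 26% of its change in bond order at the transition state, and C8-O2 has made 30% of its change in bond order. C8-O2 and C6-C5 are about equally far along at the transition state. On average the two forming bonds stand at 28% of their change in bond order at the transition state. The blind forecast that the transition state would be central does not hold: this is an early transition state.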